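For `[CH:2]#[N+:5][CH2-:6].C[C:7](C)=[CH:9]OC(F)(F)F>>C[C:7]1(C)[CH:2]=[N:5][CH2:6][C@H:9]1OC(F)(F)F`, how high is the barrier, and what does the transition state look like?

Seeing these structures, the forecaster thought that the methylene end C6 would be strongly nucleophilic and that C2 would be the electrophilic end, a ranking that is probably mistaken, since in a simple nitrile ylide the nitrile carbon, here C2, is usually the more nucleophilic end. As drawn, from left to right, this step is a 1,3-dipolar cycloaddition of a nitrile ylide to an alkene. Partner A is `[CH:2]#[N+:5][CH2-:6]`, which bears C2, N5 and C6, and partner B is `C[C:7](C)=[CH:9]OC(F)(F)F`, which bears C7 and C9.

Let us read the drawing slowly before going further. In partner A, the nitrogen N5 is bonded to both carbons, by a triple bond to C2 and by a single bond to C6. N5 bears a formal positive charge and C6 a formal negative charge. In partner B, a double bond joins C7 and C9. C7 carries two methyl groups, while C9 carries a hydrogen and the trifluoromethoxy group. Two bonds form: C2-C7 and C6-C9. The C7-C9 bond drops to a single bond, and the C2-N5 triple bond drops to a double bond. The product is a five-membered ring with one nitrogen in it, and that ring keeps a carbon-nitrogen double bond.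

Now back to the forecaster's line of thought. The forecaster reasoned that the oxygen on C9 would lend some pi density to C7, and that the trifluoromethyl group on that oxygen would pull much of it back. The forecaster expected C6-C9 to be the leading bond at the transition state, since the methylene end would meet the hydrogen-bearing C9. It reasoned that the two methyl groups on C7 would hold C2 back, and that C2-C7 would be the longer of the two forming bonds. The forecaster concluded that the transition state should come early, since the step would turn a weak dipole and an alkene pi bond into two new sigma bonds. It argued that the methyl groups at C7 and the weakened donation from the alkene would push the barrier up somewhat.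

Let us take the geometry next, one bond at a time. The optimised saddle point has a C2-C7 distance of 2.37 Å at the transition state. The forecast of 2.50 Å for C2-C7 proved 0.13 Å too long, which counts as a hit. The same structure has a C6-C9 distance of 2.43 Å. The forecast of 2.20 Å for C6-C9 proved 0.23 Å too short. Side by side, C2-C7 at the transition state, 2.37 Å, is shorter than C6-C9, 2.43 Å. The forecaster's guess that C2-C7 would be the longer of the two forming bonds did not hold. For scale, the product has a C2-C7 distance of 1.52 Å at the product end of the path and a C6-C9 distance of 1.54 Å.

Distances alone leave open how much bonding is present, so we turn to bond orders and charges. The charges are IAO charges and the bond orders are of Wiberg's kind, in the IAO basis, at B3LYP-D3(BJ)/def2-SVP. The two new bonds appear as C2-C7 with a bond order of 0.25 at the transition state and C6-C9 with a bond order of 0.25. Among the bonds already present in the partners, the same structure has C7-C9 with a bond order of 1.59 and N5-C6 with a bond order of 1.46. How far has each new bond come? C2-C7 has made 26% of its change in bond order, and C6-C9 has made 25% of its change in bond order. The two forming bonds have made 26% of their change in bond order on average. The blind forecast that the transition state would be early holds: this is an early transition state. The path runs in one stage, and along the path C6-C9 and C2-C7 change together.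

What about the charges on the four carbons that meet? C2 carries -0.23 e on C2 at the reactant end of the path and -0.12 e on C2 at the transition state. C6 carries -0.27 e on C6 at the reactant end of the path and -0.22 e on C6 at the transition state. On the other partner, C7 carries 0.03 e on C7 at the reactant end of the path and 0.02 e on C7 at the transition state. For C9, the values are -0.01 e on C9 at the reactant end of the path and -0.04 e on C9 at the transition state.

That brings us to the energies. What follows is electronic energy at ωB97M-V/def2-TZVP on geometries from B3LYP-D3(BJ)/def2-SVP in the gas phase, with each barrier counted from the separated molecules, wherever nothing else is named. For the step as a whole, the calculation gives a reaction energy that comes to -75.1 kcal/mol between the separate, relaxed molecules of the two sides, in electronic energy at ωB97M-V/def2-TZVP//B3LYP-D3(BJ)/def2-SVP in the gas phase. What does reaching the saddle-point shape cost each partner? The electronic distortion energy of partner A at B3LYP-D3(BJ)/def2-SVP in the gas phase, 12.4 kcal/mol, is larger than that of partner B, 8.5 kcal/mol. Against that cost stands an electronic interaction energy of -13.0 kcal/mol between the two distorted partners at the transition state at B3LYP-D3(BJ)/def2-SVP in the gas phase. The 12.4 kcal/mol of electronic energy to distort partner A, the 8.5 kcal/mol of electronic energy to distort partner B and the electronic interaction energy of -13.0 kcal/mol between them add up to the barrier of 7.9 kcal/mol in electronic energy above the separated molecules at B3LYP-D3(BJ)/def2-SVP in the gas phase.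

What of a surrounding medium? The barrier, counted from the separated molecules, rises by 1.2 kcal/mol on the way from the gas phase into a conductor-like polarizable continuum model of toluene, at B3LYP-D3(BJ)/def2-SVP, in electronic energy. Likewise, the barrier, counted from the separated molecules, rises by 2.3 kcal/mol on the way from the gas phase into a conductor-like polarizable continuum model of acetonitrile, at B3LYP-D3(BJ)/def2-SVP, in electronic energy.

And how high is the barrier itself? Level after level on the same structures (the saddle point and the minima on both sides, from B3LYP-D3(BJ)/def2-SVP), the barrier in electronic energy above the separated molecules in the gas phase reads 7.9 kcal/mol at B3LYP-D3(BJ)/def2-SVP, 10.9 kcal/mol at M06-2X/def2-TZVP, 10.2 kcal/mol at ωB97X-D/def2-SVP, 12.5 kcal/mol at ωB97X-D/def2-TZVP and 10.4 kcal/mol at ωB97M-V/def2-TZVP. The blind forecast of 9.0 kcal/mol for the barrier in electronic energy above the separated molecules at ωB97M-V/def2-TZVP//B3LYP-D3(BJ)/def2-SVP in the gas phase proved 1.4 kcal/mol too low, which counts as a hit.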